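What can be read off the drawing before any number is asked for? The reactant is `C=C/C=C\[C@@H](C)c1ccco1`, with labels `C[C@@H:3](c1ccco1)/[CH:7]=[CH:6]\[CH:4]=[CH2:2]`. C3 is a saturated carbon that bears four things: a methyl group, a furyl ring, the hydrogen H3 and the chain carbon C7. From C3 the chain runs through C7, C6 and C4 to the terminal methylene carbon C2, with double bonds drawn between C7 and C6 and between C4 and C2. The product is `[CH3:2]/[CH:4]=[CH:6]\[CH:7]=[C:3](\C)c1ccco1`. In it the former H3 sits on C2, which has turned into a methyl end. H3-C3 breaks and H3-C2 forms. C3-C7 rises to a double bond, and C6-C4 rises to a double bond. C7-C6 drops to a single bond, and C4-C2 drops to a single bond. The new double bond at C3 stands next to the furyl ring and carries the methyl group.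

What would somebody say who had only these drawings? The forecaster reasoned that H3 would stay bound to both carbon termini while it crosses, so that no intermediate should appear and the path should run in one stage. The forecaster thought that the furyl group would stabilise the character developing at C3, and it reasoned that the barrier should therefore lie under that of an unsubstituted hydrogen shift of this kind. The forecaster argued that H3 would have to loosen its old bond to C3 ahead of engaging C2, and it expected the furyl group to make that loosening cheap. The transition state was expected to be central.

Before the path can be followed, two conventions have to be known. For the energies: unless something else is named, an energy here is an electronic energy at B3LYP-D3(BJ)/def2-SVP in the gas phase, and a barrier is counted from the minimum at the reactant end of the path. For the bonds: by bond order is meant the Wiberg bond order in the IAO basis, by charge the IAO charge.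

Where does H3 stand near the reactant end of the stretch, and what has been paid there? In the calculation, at 5% of the stretch of the path in which the bonds change the electronic energy at B3LYP-D3(BJ)/def2-SVP in the gas phase is 12.3 kcal/mol above the minimum at the reactant end of the path, with H3-C2 at 1.99 Å (bond order 0.05), H3-C3 at 1.11 Å (0.85). The next thing to look at is the top of the profile, where the question is how H3 is shared between its two carbons. There, at 51% of that stretch the energy is 30.0 kcal/mol, with H3-C2 at 1.44 Å (bond order 0.46), H3-C3 at 1.46 Å (0.44).

How high is the top, then? The path's own level yields a 30.0 kcal/mol barrier in electronic energy above the minimum at the reactant end of the path at B3LYP-D3(BJ)/def2-SVP in the gas phase. A single-point energy on the same geometries brings a 35.6 kcal/mol barrier in electronic energy above the minimum at the reactant end of the path at ωB97M-V/def2-TZVP//B3LYP-D3(BJ)/def2-SVP in the gas phase. On the height, the blind forecast of 31.0 kcal/mol for the barrier in electronic energy above the minimum at the reactant end of the path at B3LYP-D3(BJ)/def2-SVP in the gas phase was 1.0 kcal/mol too high, which counts as a hit.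

Which of the two bonds to H3 moves when? H3-C3 is half changed at 50% of the stretch of the path in which the bonds change, and H3-C2 is half changed at 52% of that stretch. Concerning the sequence, the blind forecast that H3-C3 would change before H3-C2 along the path does not hold: along the path H3-C3 and H3-C2 change together.

Where on the stretch does the saddle point lie? The transition state comes at 51% of the stretch of the path in which the bonds change. The blind forecast that the transition state would be central holds: judged by how far the bond changes have come, the transition state is central.

What remains is the number of stages. As to the form of the profile, the forecast that the path would run in one stage holds: the path has a single stage.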